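Begin with me at the reactant end of the path, where every bond stands as drawn on the left of this scheme: `O=[N+]([O-])c1ccc([C:1]#[N+:3][CH2-:8])cc1.CC[C:2]#[CH:7]>>CC[C:2]1=[CH:7][C:1](c2ccc([N+](=O)[O-])cc2)=[N:3][CH2:8]1`. The step drawn here, read from left to right, is a 1,3-dipolar cycloaddition of a nitrile ylide to an alkyne.

Take the molecule with the nitro group. C1 carries a benzene ring with that nitro group at the para position, C1 is triple-bonded to N3, and N3 is bonded to the methylene carbon C8. You can read off the formal charges: plus on N3, minus on C8. Now the other partner, an alkyne: C2 carries an ethyl group, C7 is the terminal carbon with its one hydrogen, and the two share a triple bond.

What has to happen? Compare the two sides of the scheme and you find two new bonds, C1-C7 and C8-C2. C7 is joined to C1 and C2 to C8, so a ring closes; walk round it, C1, N3, C8, C2, C7, and you count five atoms. In that ring C1-N3 is drawn double and C7-C2 is drawn double, where each was drawn triple on the left. The nitro group and the ethyl group stand unchanged on both sides, C7 keeps its hydrogen, and C8 keeps its two. Keep these labels in front of you, because you will need them all along the path.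

Two conventions, and then we walk. For the energies: unless something else is named, barriers are counted from the complex of the two partners and given in electronic energy, in the gas phase, at B3LYP-D3(BJ)/def2-SVP. For the bonds: charges are IAO charges and bond orders are Wiberg bond orders in the IAO basis.

Put your eye on the pairs C1, C7 and C8, C2: once 2% of the stretch of the path in which the bonds change lies behind, the electronic energy at B3LYP-D3(BJ)/def2-SVP in the gas phase has come to 10.3 kcal/mol above the complex of the two partners; C1-C7 measures 2.64 Å (bond order 0.06), C8-C2 measures 2.85 Å (0.05).

Where does the transition state lie? The transition state comes at 27% of the stretch of the path in which the bonds change. How high does it stand? The calculation gives a 13.7 kcal/mol barrier at B3LYP-D3(BJ)/def2-SVP in the gas phase, in electronic energy, above the complex of the two partners. A second method returns a 15.1 kcal/mol barrier at ωB97M-V/def2-TZVP//B3LYP-D3(BJ)/def2-SVP in the gas phase, in electronic energy, above the complex of the two partners.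

How far have the bond changes come there? Judged by how far the bond changes have come at the transition state, 19% on average (under 40% early, over 60% late), the transition state is early; the per cent of the stretch says where it lies on the way, which is another measure. Which of C8-C2 and C1-C7 has come further? At the transition state, C8-C2 and C1-C7 are about equally far along.

Do the two bonds change together, or one after the other? Along the path C8-C2 and C1-C7 change together. In numbers, C8-C2 reaches half of its change at 49% of the stretch of the path in which the bonds change, and C1-C7 reaches half of its change at 51% of that stretch. The path runs in one stage.

Turn now to C1-C7 and C8-C2 again: once 74% of the stretch of the path in which the bonds change lies behind, the electronic energy at B3LYP-D3(BJ)/def2-SVP in the gas phase has come to 26.5 kcal/mol below the complex of the two partners; C1-C7 measures 1.90 Å (bond order 0.82), C8-C2 measures 1.88 Å (0.83).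

Note that the point at 74% of that stretch is not the path's end: its energy stands 60.7 kcal/mol above the minimum at the product end of the path. For the whole step you get a reaction energy of -87.2 kcal/mol at B3LYP-D3(BJ)/def2-SVP in the gas phase, in electronic energy, between the minima at the two ends of the path.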